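`CC(C)(C)[N:5]=[N+:4]=[N-:1].C[C:8]1=[CH:7]C1`

The ring of the reacting atoms at the saddle point of this step has five members, N5, N4, N1, C8 and C7, and the reaction as drawn is `CC(C)(C)[N:5]=[N+:4]=[N-:1].C[C:8]1=[CH:7]C1>>CC(C)(C)[N:5]1[N:4]=[N:1][C@:8]2(C)C[C@H:7]12`.

As drawn, from left to right, this step is a 1,3-dipolar cycloaddition of an azide to an alkene.

The azide is `CC(C)(C)[N:5]=[N+:4]=[N-:1]`, a chain of three nitrogen atoms in which N4, the central atom, carries the formal positive charge and N1, a terminal atom, carries the formal negative charge. N5, the other end of the chain, bears a tert-butyl group, a quaternary carbon holding three methyl groups. N1 bears no substituent.

The alkene is `C[C:8]1=[CH:7]C1`, a methyl-substituted cyclopropene. Its three ring carbons are C7, C8 and an unlabelled methylene carbon, and the double bond C7-C8 lies inside that ring. The two alkene carbons differ as drawn: C8 bears the methyl group, C7 bears a hydrogen, and the methylene carbon is bonded to both.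

Two bonds form, N5-C7 and N1-C8. Read across these two new bonds, N5 brings the tert-butyl group and C7 a hydrogen, while N1 brings no substituent and C8 the methyl group. No bond breaks as drawn. N5-N4 drops to a single bond, and C7-C8 drops to a single bond. N4-N1 stands as a double bond on both sides of the arrow, in the azide and in the product alike.

The product is `CC(C)(C)[N:5]1[N:4]=[N:1][C@:8]2(C)C[C@H:7]12`. In it N5, N4, N1, C8 and C7 make up a new ring, which shares C7-C8 with the three-membered ring of the alkene. The formal charges of the azide are gone. C8 now carries N1, the methyl group, the methylene carbon and C7, while C7 carries N5, a hydrogen, the methylene carbon and C8. The tert-butyl group stays on N5.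

The drawings fix which atoms end up bonded to which. They do not show how far N5-C7 and N1-C8 have come when the path crosses its saddle point, and that question goes to the calculation, which followed the path from the saddle point down to both ends.

How far a bond has come means the share that it has made of its change in Wiberg bond order between the path's two ends; energies are electronic, at B3LYP-D3(BJ)/def2-SVP, in the gas phase, counted from the complex of the two partners.

This step's barrier is 14.8 kcal/mol and its reaction energy -45.7 kcal/mol.

The saddle point has N5-C7 at 2.24 Å (bond order 0.27) and N1-C8 at 2.24 Å (bond order 0.27).

The 434 steps of its class, computed alike, have a median of 35% for how far the two forming bonds have come at the saddle point, and eight of ten lie between 26% and 39%; here it is 26% on the mean: this step lies at the lower edge of that span, within a point of its end.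

Of these steps the half with a reaction energy of -21.0 kcal/mol or under has its saddle points at a median of 34%, the other half at 37%: in this class the bonds have come less far at the saddle points of the more downhill steps; this step is of the more downhill half.

Three classes computed alike, in the order of their median reaction energies, each with that median and with the median of how far the bonds have come at its saddle points: a 1,3-dipolar cycloaddition of a nitrile ylide to an alkene, 166 steps: -61.9 kcal/mol, 23%; this step's class, 434 steps: -21.0 kcal/mol, 35%; a Diels-Alder reaction of an azine with an alkene, 210 steps: -7.0 kcal/mol, 42%.

In this step's class the bonds have come within 9 points of the class's median in eight of ten or more of the steps: so much to allow for on a next step of the class; less far the more downhill that next step is. At the more reliable ωB97M-V/def2-TZVP the median reaction energy for the 1,3-dipolar cycloaddition of a nitrile ylide to an alkene would be about -70 kcal/mol in place of -61.9 kcal/mol. At ωB97M-V/def2-TZVP the median reaction energy for the Diels-Alder reaction of an azine with an alkene would be about -13 kcal/mol in place of -7.0 kcal/mol.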